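Notes for later, on one step. The forecaster had the structures, the bonds that change, the level, the medium and the question in front of it; it had no number from the calculation, so everything it said came from reading the drawing.

The step as drawn: `C/[CH:2]=[CH:4]/[CH:3]=[CH:7]/Cl.Fc1ccc(C[CH:6]=[O:1])cc1>>C[C@H:2]1[CH:4]=[CH:3][C@@H:7](Cl)[O:1][C@@H:6]1Cc1ccc(F)cc1`. The step drawn here, read from left to right, is a hetero-Diels-Alder reaction of a diene with a heterodienophile. Partner A is `C/[CH:2]=[CH:4]/[CH:3]=[CH:7]/Cl`, which bears C2, C3, C4 and C7, and partner B is `[O:1]=[CH:6]Cc1ccc(F)cc1`, which bears O1 and C6.

Reading the drawing: the chain C2, C4, C3, C7 carries the methyl group on C2 and the chlorine on C7, with double bonds at C2-C4 and C3-C7. C6 and O1 are the aldehyde group of partner B, and C6 also carries a methylene group leading to the fluorinated benzene ring. C2-C6 and C7-O1 are the two bonds that form, and they close a ring of six atoms holding C2, C4, C3, C7, O1 and C6. In the product C4-C3 rises to a double bond, C2-C4 and C3-C7 drop to single bonds, and C6-O1 drops to a single bond.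

The forecaster reasoned that a carbonyl group was a poor partner for this diene. It reasoned that the methyl group on C2 and the chlorine on C7 would polarise neither end strongly. The forecaster expected the barrier to sit in the range of thermal additions of simple aldehydes with no Lewis acid on the oxygen. The forecaster argued that the empty orbital of the carbonyl was concentrated on the carbon, so C2-C6 should be the shorter bond at the saddle point. C7-O1 was thought to stay the longer of the two. The forecaster reasoned that the chlorine on C7 would also keep that centre late. The forecaster concluded that such a barrier would go with a central transition state.

On to the calculation, starting with the saddle point itself, which has a single imaginary frequency of 545i cm-1. The motion in that mode involves both forming bonds: of the stretching of the two forming bonds in the imaginary mode, C2-C6 makes up 63%, and of the stretching of the two forming bonds in the imaginary mode, C7-O1 makes up 37%.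

Then the two lengths. For the carbon-carbon bond, the path runs to C2-C6 at 1.53 Å at the product end of the path, and the saddle point has C2-C6 at 2.04 Å at the transition state. The forecast of 2.05 Å for C2-C6 turned out 0.01 Å too long, which counts as a hit. The oxygen side comes next, where the path ends with C7-O1 at 1.37 Å at the product end of the path and the saddle point has C7-O1 at 2.01 Å at the transition state. The forecast of 2.40 Å for C7-O1 turned out 0.39 Å too long.

Now how high the climb is. Unless something else is named, an energy here is an electronic energy at ωB97M-V/def2-TZVP on geometries from B3LYP-D3(BJ)/def2-SVP in the gas phase and a barrier is counted from the separated molecules. The path computed for this step runs through the exo saddle point, though the endo one is lower in energy. Keeping the structures of the saddle point and of the minima on both sides as B3LYP-D3(BJ)/def2-SVP gave them, the barrier in electronic energy above the separated molecules in the gas phase is 18.2 kcal/mol at B3LYP-D3(BJ)/def2-SVP, 18.1 kcal/mol at B3LYP-D3(BJ)/6-31G(d), 20.2 kcal/mol at PBE0-D3(BJ)/def2-TZVP, 26.3 kcal/mol at ωB97X-D/def2-TZVP and 24.2 kcal/mol at ωB97M-V/def2-TZVP. The blind forecast of 30.0 kcal/mol for the barrier in electronic energy above the separated molecules at ωB97M-V/def2-TZVP//B3LYP-D3(BJ)/def2-SVP in the gas phase turned out 5.8 kcal/mol too high.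

Splitting the saddle point into its partners, the 28.1 kcal/mol of electronic energy to distort partner A, the 16.5 kcal/mol of electronic energy to distort partner B and the electronic interaction energy of -26.4 kcal/mol between them add up to the barrier of 18.2 kcal/mol in electronic energy above the separated molecules at B3LYP-D3(BJ)/def2-SVP in the gas phase. Comparing the two partners directly, the electronic distortion energy of partner B at B3LYP-D3(BJ)/def2-SVP in the gas phase, 16.5 kcal/mol, is smaller than that of partner A, 28.1 kcal/mol. Trying a continuum medium, going from the gas phase to a conductor-like polarizable continuum model of toluene at B3LYP-D3(BJ)/def2-SVP, in electronic energy, raises the barrier, counted from the separated molecules, by 1.1 kcal/mol. With acetonitrile as the medium, going from the gas phase to a conductor-like polarizable continuum model of acetonitrile at B3LYP-D3(BJ)/def2-SVP, in electronic energy, raises the barrier, counted from the separated molecules, by 2.0 kcal/mol. Past the saddle point the path ends at the product, with a -32.1 kcal/mol reaction energy in electronic energy between the separate, relaxed molecules of the two sides at ωB97M-V/def2-TZVP//B3LYP-D3(BJ)/def2-SVP in the gas phase.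

Between the orbitals of the separated partners, the gap from the HOMO of partner B to the LUMO of partner A at B3LYP-D3(BJ)/def2-SVP, 5.7 eV, is larger than the gap from the HOMO of partner A to the LUMO of partner B at B3LYP-D3(BJ)/def2-SVP, 5.3 eV. For the electron count at the saddle point, note that the bond orders are of Wiberg's kind, in the IAO basis and the charges are IAO charges, at B3LYP-D3(BJ)/def2-SVP. Partner A has given up 0.22 e of charge at the transition state, and partner B has taken up 0.22 e of charge at the transition state. At the chlorine-bearing carbon, the path starts with C7 with a charge of -0.13 e at the reactant end of the path and the saddle point has C7 with a charge of 0.00 e at the transition state. At the oxygen, the path starts with O1 with a charge of -0.38 e at the reactant end of the path and the saddle point has O1 with a charge of -0.45 e at the transition state.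

Last question: how far have the forming bonds come? The saddle point has C2-C6 with a bond order of 0.48 and C7-O1 with a bond order of 0.36. C2-C6 has covered 49% of the way to its product bond order, and C7-O1 has covered 34% of the way to its product bond order. The two forming bonds have made 42% of their change in bond order on average. The blind forecast that the transition state would be central holds: the saddle point is central.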